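`C/[CH:8]=[CH:9]/[CH-:1][N+:4](c1ccc(C#N)cc1)=[CH2:7]>>C[C@H:8]1[CH2:7][N:4](c2ccc(C#N)cc2)[CH:1]=[CH:9]1`

`CC(C)C[N+:4](=[CH2:7])[CH-:1]/[CH:9]=[CH:8]/C>>CC(C)C[N:4]1[CH2:7][C@H:8](C)[CH:9]=[CH:1]1`

Each of the two reactions drawn here, read from left to right, is a 1,5-electrocyclisation of a C-vinyl azomethine ylide.

The single change between the two structures is the group on N4: the 4-cyanophenyl member carries a benzene ring there, with the cyano group opposite the point of attachment, and the isobutyl member carries an isobutyl chain, joined through its methylene end. The rest of the two drawings is identical. Each starting molecule holds an open chain of five atoms: C7, N4, C1, C9 and C8. C7 is a methylene end, double-bonded to N4, which bears the formal plus charge. C1 bears the formal minus charge and is joined to the vinyl unit of C9 and C8, and C8 carries a methyl group. In both members the two ends of the chain join: C7-C8 forms, and no bond breaks. In the same step C1-C9 rises to a double bond, while C9-C8 and N4-C7 each drop to a single bond. The changed group sits on N4, directly bonded to C7, which is an atom of the new bond. Each product is a neutral five-membered ring with one nitrogen, one carbon-carbon double bond and a methyl-bearing stereocentre, and the changed group stays on the ring nitrogen.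

The barriers are given in electronic energy, all of them at B3LYP-D3(BJ)/def2-SVP; at 1.0 kcal/mol or less a gap counts as too close to call; a barrier means, for both members, the height above the reactant at its lowest located minimum; both media use one set of geometries, optimised in the gas phase. The barriers in the gas phase are 8.4 kcal/mol for the 4-cyanophenyl member and 11.3 kcal/mol for the isobutyl member; the 4-cyanophenyl member's is the lower by 2.9 kcal/mol. In a conductor-like polarizable continuum model of toluene the barrier is 8.3 kcal/mol for the 4-cyanophenyl member and 11.5 kcal/mol for the isobutyl member: the two lie 3.2 kcal/mol apart, and the 4-cyanophenyl member has the lower barrier. From the gas phase to the conductor-like model of toluene the 4-cyanophenyl member's barrier moves by -0.1 kcal/mol and the isobutyl member's by +0.2 kcal/mol; the isobutyl member's barrier less the 4-cyanophenyl member's makes a gap of +2.9 kcal/mol before the change and of +3.2 kcal/mol after, a move of 0.3 kcal/mol. Among 154 counted pairs that 112 reactions of the class form, a gap moves by 0.2 kcal/mol in the median where a barrier moves by 0.2 kcal/mol (sizes alone), and by 0.4 kcal/mol or less in eight pairs of ten; the order that is called in the gas phase, in 79 pairs, stands in the conductor-like model of toluene in 69, is turned round in none and is too close to call in 10; this pair is one of those counted. For a further pair of this class, what the gap is in the gas phase serves as the estimate in the conductor-like model of toluene, and eight of ten stay within 0.4 kcal/mol of that; a single barrier moves no further here than a gap: 0.2 kcal/mol in the median against 0.2 kcal/mol; these numbers are on the change of medium alone, not on how true the continuum model is. The gap of this pair moves by 0.3 kcal/mol, which lies within the 0.4 kcal/mol that covers eight cases of ten; the pair's order holds: the 4-cyanophenyl member has the lower barrier in the gas phase and in the conductor-like model of toluene.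

How often such an estimate holds was counted on some computed cases of the class; for further cases it may hold less often.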